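Begin at the reactant end of the path, before any bond has started to change: what is there to look at? A single molecule, `O=[C:4]1[O:5][CH2:3][C@@H:6]1Cl`, a beta-lactone. Its ring has four atoms: the carbonyl carbon C4, the ring oxygen O5, the methylene carbon C3 and the chlorine-bearing carbon C6. Going round, C4 is bonded to O5, O5 to C3, C3 to C6, and C6 back to C4.

What does the step make of this molecule? The reaction as drawn is `O=[C:4]1[O:5][CH2:3][C@@H:6]1Cl>>O=[C:4]=[O:5].Cl[CH:6]=[CH2:3]`. As drawn, from left to right, this step is a loss of carbon dioxide from a beta-lactone ([2+2] cycloreversion to an alkene).

Which bonds have to go? Two ring bonds break, and they share no atom. C6-C4 breaks: this is the bond between the chlorine-bearing carbon and the carbonyl carbon. C3-O5 breaks: this is the bond between the methylene carbon and the ring oxygen. With both gone, the ring is open on two sides and the four ring atoms part as two pairs.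

What becomes of the two ring bonds that remain? Each of them is a single bond in the reactant and a double bond in the products. C6-C3 rises to a double bond, the carbon-carbon double bond of the alkene. O5-C4 rises to a double bond, and C4 then carries two double bonds to oxygen: one to O5, and one to the carbonyl oxygen, which stays double-bonded to C4 from start to end.

Which molecules come out? One is carbon dioxide, `O=[C:4]=[O:5]`, which holds C4 and O5. The other is chloroethene, `Cl[CH:6]=[CH2:3]`, which holds C6 and C3.

What do the reacting atoms carry besides the ring bonds? C6 carries the chlorine atom and one hydrogen, and it is the one stereocentre of the reactant; the drawn alkene has no stereocentre. C3 carries two hydrogens. C4 carries the carbonyl oxygen and no hydrogen. O5 carries nothing beyond its two ring bonds. The chlorine stays on C6 throughout, so the alkene has chlorine at one end and a methylene end at the other. No further group stands on the ring.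

How far along its path does the saddle point of this step lie, and where does that stand among the steps of its class?

A bond's progress is the share made of its change in Wiberg bond order from end to end of the path; the energies, electronic, in the gas phase, at B3LYP-D3(BJ)/def2-SVP, count from the minimum at the reactant end of the path. The barrier comes to 41.3 kcal/mol, the reaction energy to -18.5 kcal/mol. The saddle point has C6-C4 at 1.88 Å (bond order 0.46) and C3-O5 at 2.03 Å (bond order 0.29). On the mean the two breaking bonds have come 59% of their way at the saddle point; the 142 steps of its class computed alike show a median of 59%, eight of ten between 57% and 60%: this step lies at that median. Halved at the median of their reaction energies, -14.7 kcal/mol, these steps show a median of 59% at the saddle points of the more downhill half and of 59% in the other half: within a point of each other: in this class the two halves do not part; this step is of the more downhill half. Three classes, computed alike and ordered by their median reaction energies, each with that median and, behind it, the median of how far the bonds have come at its saddle points: 196 steps of the kind a retro-Diels-Alder loss of dinitrogen from the bicyclic adduct of an azine and an alkene: -35.2 kcal/mol, 39%; this step's own class, 142 steps: -14.7 kcal/mol, 59%; 67 steps of the kind a [1,7]-sigmatropic hydrogen shift: -3.7 kcal/mol, 49%. In 0 of every 100 steps of this step's class the bond that stands in C6-C4's place is further along at the saddle point than the one in C3-O5's, in 98 the other way round; in 2 the two are level or no call can be made; in this step C3-O5 is the further along. In this step's class the bonds have come within 2 points of the class's median in eight of ten or more of the steps: so much to allow for on a next step of the class.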